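`C[C:1]#[N+:7][O-:5].CO[C@@H](C)[CH:4]=[O:3]`

Which bonds change, and between which atoms, when this nitrile oxide meets this aldehyde? A methyl group sits on C1 of the nitrile oxide, and a hydrogen and a side chain sit on C4 of the aldehyde; the carbon of that side chain next to C4 is a stereocentre that bears a methoxy group, a methyl group and a hydrogen. The reaction as drawn is `C[C:1]#[N+:7][O-:5].CO[C@@H](C)[CH:4]=[O:3]>>CO[C@@H](C)[C@@H:4]1[O:5][N:7]=[C:1](C)[O:3]1`.

As drawn, from left to right, this step is a 1,3-dipolar cycloaddition of a nitrile oxide to a carbonyl group.

In the nitrile oxide, a chain runs from the methyl carbon through C1 and N7 to O5. C1 and N7 share a triple bond, N7 carries a formal positive charge, and O5 carries a formal negative charge. In the aldehyde, C4 and O3 share a double bond. Two bonds form: C1-O3 joins the aldehyde oxygen to the carbon of the nitrile oxide, and O5-C4 joins the oxygen of the nitrile oxide to the aldehyde carbon. C1-N7 drops to a double bond, and O3-C4 drops to a single bond. N7-O5 is drawn as a single bond on both sides of the arrow. At the saddle point, the reacting atoms C1, O3, C4, O5 and N7 form a ring of five atoms. The side chain with its methoxy group is drawn unchanged on both sides of the arrow.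

The product is `CO[C@@H](C)[C@@H:4]1[O:5][N:7]=[C:1](C)[O:3]1`, a molecule with a new ring of five atoms and with the formal charges on N7 and O5 gone. C1 now bears the methyl group, O3 and a double bond to N7, while C4 bears its hydrogen, the side chain, O3 and O5, and is a new stereocentre.

Both barriers count from the separated molecules, at B3LYP-D3(BJ)/def2-SVP in the gas phase, with geometries and harmonic frequencies of that level; in this class two molecules meet at the saddle point. Vibrations keep half a quantum each even at absolute zero: the zero-point energy; its change on the way to the saddle point goes into the barrier. This reaction's barrier: 7.8 kcal/mol in electronic energy, 9.1 kcal/mol with zero-point energy; the correction is +1.3 kcal/mol. 47 reactions counted for the class: a median correction of +1.0 kcal/mol, four in five between +0.7 kcal/mol and +1.7 kcal/mol. Among these reactions a correction of +1.0 kcal/mol brought the electronic barrier to the one with zero-point energy, within a margin of 0.7 kcal/mol, in at least four cases in five. Here: 7.8 kcal/mol plus 1.0 kcal/mol makes 8.8 kcal/mol, against 9.1 kcal/mol computed: 0.3 kcal/mol apart, inside the margin.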